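`CC(C)[C:3]1=[C:4](C(F)(F)F)[CH2:1][N:2]=[N:6][CH2:9]1>>CC(C)[C:3]([C:4](C(F)(F)F)=[CH2:1])=[CH2:9].[N:2]#[N:6]`

`CC(=O)OC[C:3]1=[C:4](C(F)(F)F)[CH2:1][N:2]=[N:6][CH2:9]1>>CC(=O)OC[C:3]([C:4](C(F)(F)F)=[CH2:1])=[CH2:9].[N:2]#[N:6]`

The two reactions drawn here belong to one class: read from left to right, each is a retro-Diels-Alder loss of dinitrogen from a 3,6-dihydropyridazine to a diene.

Same in both members: the core. Each reactant is built on a six-membered ring with two adjacent nitrogens. Going round the ring: C3, C4, C1, N2, N6, C9, then back to C3. C3 and C4 share the ring's carbon-carbon double bond, N2 and N6 share the nitrogen-nitrogen double bond, and C1 and C9 are the two methylene carbons linking these pairs. C4 bears a trifluoromethyl group in both members. Two bonds break, C1-N2 and C9-N6, and no new bond joins atoms that were apart. The remaining changes are changes of bond order along the drawn skeleton: C1-C4 rises to a double bond, C3-C9 rises to a double bond, C4-C3 drops to a single bond, and N6-N2 rises to a triple bond.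

The one group that differs stands on C3. The isopropyl member has an isopropyl group there; the acetoxymethyl member has an acetoxymethyl group, a methylene carbon bonded to the oxygen of an acetate. No bond to C3 breaks or forms, but its two ring bonds change order, and it stands next to C9, whose bond to N6 breaks.

The products are dinitrogen, made of N2 and N6, and an open-chain diene with C1 and C9 as its two terminal methylene ends. The group on C3 and the trifluoromethyl group on C4 both stay in place on that diene.

Both members' barriers are counted from the reactant at its lowest located minimum; the barriers are given in electronic energy, in the gas phase; no structure is optimised anew for either level: the geometries are those of B3LYP-D3(BJ)/def2-SVP; gaps of 1.0 kcal/mol or less are left uncalled.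

The isopropyl member comes to a barrier of 12.3 kcal/mol at M06-2X/def2-TZVP, the acetoxymethyl member to one of 11.3 kcal/mol; at 1.0 kcal/mol apart the two are too close to call.

At ωB97M-V/def2-TZVP the calculation gives 13.6 kcal/mol for the isopropyl member and 12.5 kcal/mol for the acetoxymethyl member: the two lie 1.1 kcal/mol apart, and the acetoxymethyl member has the lower barrier.

The change from M06-2X/def2-TZVP to ωB97M-V/def2-TZVP moves the isopropyl member's barrier by +1.3 kcal/mol and the acetoxymethyl member's by +1.2 kcal/mol; with its sign, as the acetoxymethyl member's barrier less the isopropyl member's, the gap reads -1.0 kcal/mol and then -1.1 kcal/mol: a move of 0.1 kcal/mol.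

For the 315 pairs counted in this class, which 253 reactions make up, the sizes of the moves have these medians: 1.1 kcal/mol for a barrier, 0.2 kcal/mol for a gap; for eight of ten gaps the move is 0.3 kcal/mol or less; of the 146 pairs whose gap is called at M06-2X/def2-TZVP, the order at ωB97M-V/def2-TZVP is the same in 133, the reverse in none and too close to call in 13; the count takes in this pair too.

When a further pair of the class is taken up, the gap at ωB97M-V/def2-TZVP is estimated as the gap at M06-2X/def2-TZVP, plus or minus 0.3 kcal/mol in eight cases of ten; the barriers themselves move at least twice as far: 1.1 kcal/mol in the median against 0.2 kcal/mol; what is counted is what the change of level does to a pair's gap, not the error of either level.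

Here the gap moves by 0.1 kcal/mol, which is within the allowance of 0.3 kcal/mol; and an order that cannot be called at M06-2X/def2-TZVP is called at ωB97M-V/def2-TZVP: the lower barrier is the acetoxymethyl member's.

How often such an estimate holds was counted on some computed cases of the class; for further cases it may hold less often.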